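`N#CC[C@:5]1(c2ccccc2)[CH2:8][C:2](=O)[O:3]1>>N#CC[C:5](c1ccccc1)=[CH2:8].O=[C:2]=[O:3]`

`O=[C:2]1[CH2:8][C@@:5](c2ccccc2)(c2ccc(Br)cc2)[O:3]1>>O=[C:2]=[O:3].Brc1ccc([C:5](c2ccccc2)=[CH2:8])cc1`

The two reactions drawn here belong to one class: read from left to right, each is a loss of carbon dioxide from a beta-lactone ([2+2] cycloreversion to an alkene).

Both reactions start from the same ring skeleton and carry the same phenyl group. Each reactant is a four-membered cyclic ester, with a ring of three carbons and one oxygen. In that ring, C2 is the carbonyl carbon and bears an exocyclic oxygen, O3 is the ring oxygen, C8 is a methylene carbon, and C5 is a quaternary carbon bonded to both O3 and C8. The phenyl group stands on C5 in the two reactants. In both reactions C8-C2 and C5-O3 break, and no bond forms between atoms that were apart in the reactant. C8-C5 rises to a double bond, and O3-C2 rises to a double bond. The one change is the second substituent on C5. In the cyanomethyl member it is a methylene carbon bearing a cyano group; in the 4-bromophenyl member it is a benzene ring joined through one ring carbon, with bromine para to that junction. The changed group therefore stands directly on C5, one of the atoms at which a bond breaks, while the cyano group and the bromine atom lie further off within it. Each reaction gives carbon dioxide, made up of C2, O3 and the carbonyl oxygen. The other product is an alkene with C8 as its terminal methylene and C5 as the alkene carbon bearing the phenyl group and the changed group.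

Two barriers that lie 1.0 kcal/mol or less apart count as too close to call; one set of geometries, from B3LYP-D3(BJ)/def2-SVP, serves both kinds of energy, and the harmonic frequencies come from there too; the two barriers have the same kind of zero: the reactant at its lowest located minimum; the level B3LYP-D3(BJ)/def2-SVP and the gas phase apply to every barrier here; the free energies are for 298.15 K, each molecule taken as an ideal gas at 1 atm.

The barriers in electronic energy are 33.1 kcal/mol for the cyanomethyl member and 27.2 kcal/mol for the 4-bromophenyl member; the 4-bromophenyl member's is the lower by 5.9 kcal/mol.

For the cyanomethyl member the barrier in free energy is 30.4 kcal/mol, for the 4-bromophenyl member it is 25.3 kcal/mol: the two lie 5.1 kcal/mol apart, and the 4-bromophenyl member has the lower barrier.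

With the change of the kind of energy the cyanomethyl member's barrier moves by -2.7 kcal/mol and the 4-bromophenyl member's by -1.9 kcal/mol; with its sign, as the 4-bromophenyl member's barrier less the cyanomethyl member's, the gap reads -5.9 kcal/mol and then -5.1 kcal/mol: a move of 0.8 kcal/mol.

Over 196 counted pairs, made of 106 reactions of this class, a barrier's move has a median size of 3.1 kcal/mol, a gap's move one of 0.3 kcal/mol, and eight of ten gaps move by no more than 0.7 kcal/mol; 151 of the pairs have a gap that is called in electronic energy: in free energy the order is kept in 142 of these, turned round in none and too close to call in 9; the count takes in this pair too.

With a further pair of the class in view, the gap in electronic energy carries over to free energy as it is, within 0.7 kcal/mol in eight cases of ten; a barrier by itself moves by 3.1 kcal/mol in the median, at least twice as far as a gap (0.3 kcal/mol); these numbers leave aside how near the harmonic treatment comes to the truth.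

Worked on this pair: a move of 0.8 kcal/mol, beyond the allowance of 0.7 kcal/mol; and the order stands: the lower barrier is the 4-bromophenyl member's in electronic energy and in free energy.

How often such an estimate holds was counted on some computed cases of the class; for further cases it may hold less often.

On the same geometries the more reliable ωB97M-V/def2-TZVP gives electronic barriers of 40.3 kcal/mol for the cyanomethyl member and 34.8 kcal/mol for the 4-bromophenyl member.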